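`C/[CH:6]=[O+:1]/[O-:7].O=[N+]([O-])/[CH:8]=[CH:4]/C(F)(F)F`

Let us start with the groups on the reacting atoms. A methyl group sits on C6 of the one partner, while the other partner carries a nitro group on C8 and a trifluoromethyl group on C4. Here is the whole change as drawn: `C/[CH:6]=[O+:1]/[O-:7].O=[N+]([O-])/[CH:8]=[CH:4]/C(F)(F)F>>C[C@H:6]1[O:1][O:7][C@H:8]([N+](=O)[O-])[C@H:4]1C(F)(F)F`.

As drawn, from left to right, this step is a 1,3-dipolar cycloaddition of a carbonyl oxide to an alkene.

On the board, C6-C4 and O7-C8 are the new bonds, and C6-O1 and C4-C8 each drop to a single bond. The product as drawn holds a five-membered ring with two adjacent oxygens. We are looking at the exo saddle point, with the nitro group as the reference group. How high is its barrier? And what becomes of that height when we change the kind of energy we quote?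

Unless something else is named, an energy here is an electronic energy at ωB97M-V/def2-TZVP on geometries from B3LYP-D3(BJ)/def2-SVP in the gas phase, and a barrier is counted from the complex of the two partners.

The calculation places this saddle point at a barrier in electronic energy above the complex of the two partners at ωB97M-V/def2-TZVP//B3LYP-D3(BJ)/def2-SVP in the gas phase that comes to 2.2 kcal/mol. We now go through the kinds of energy in turn, and the zero-point term comes first. With it, we write down a barrier in electronic energy with zero-point energy above the complex of the two partners at ωB97M-V/def2-TZVP//B3LYP-D3(BJ)/def2-SVP in the gas phase that comes to 2.5 kcal/mol. Put as a shift, going from electronic energy to electronic energy with zero-point energy at B3LYP-D3(BJ)/def2-SVP in the gas phase moves the barrier, counted from the complex of the two partners, by 0.3 kcal/mol, which counts as about the same.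

Enthalpy is next on the board, as a barrier in enthalpy above the complex of the two partners at ωB97M-V/def2-TZVP//B3LYP-D3(BJ)/def2-SVP in the gas phase that comes to 1.8 kcal/mol. Seen the same way, going from electronic energy to enthalpy at B3LYP-D3(BJ)/def2-SVP in the gas phase moves the barrier, counted from the complex of the two partners, by 0.4 kcal/mol, which counts as about the same.

The free energy of activation is the gap in Gibbs energy between the transition state and its starting point, the quantity that enters the rate constant in transition state theory.

The harmonic treatment gives us a barrier in free energy (harmonic, 1 atm) above the complex of the two partners at ωB97M-V/def2-TZVP//B3LYP-D3(BJ)/def2-SVP in the gas phase that comes to 3.6 kcal/mol. As a shift, going from electronic energy to free energy (harmonic, 1 atm) at B3LYP-D3(BJ)/def2-SVP in the gas phase raises the barrier, counted from the complex of the two partners, by 1.4 kcal/mol.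

Now we turn to the low modes, and the computed value is a barrier in free energy (low modes after Grimme, 1 atm) above the complex of the two partners at ωB97M-V/def2-TZVP//B3LYP-D3(BJ)/def2-SVP in the gas phase that comes to 3.4 kcal/mol. Here, going from electronic energy to free energy (low modes after Grimme, 1 atm) at B3LYP-D3(BJ)/def2-SVP in the gas phase raises the barrier, counted from the complex of the two partners, by 1.2 kcal/mol.

What about the standard state? The harmonic column now reads a barrier in free energy (harmonic, 1 M) above the complex of the two partners at ωB97M-V/def2-TZVP//B3LYP-D3(BJ)/def2-SVP in the gas phase that comes to 3.6 kcal/mol. Beside it we place a barrier in free energy (low modes after Grimme, 1 M) above the complex of the two partners at ωB97M-V/def2-TZVP//B3LYP-D3(BJ)/def2-SVP in the gas phase that comes to 3.4 kcal/mol.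

Where does the step lead? The path closes with a reaction energy in electronic energy between the minima at the two ends of the path at B3LYP-D3(BJ)/def2-SVP in the gas phase that comes to -51.9 kcal/mol. The step also carries a reaction energy in electronic energy between the minima at the two ends of the path at ωB97M-V/def2-TZVP//B3LYP-D3(BJ)/def2-SVP in the gas phase that comes to -57.8 kcal/mol.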